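`Cc1nn(-c2ccccc2)c2c1[C:4](=[O:5])CC(C)(C)C2.[RuH2:6]<-1<-2(<-[P](CC[NH:3]2CC[P]1(C(C)C)C(C)C)(C(C)C)C(C)C)<-[C-]#[O+]`

Next to Ru6 sit two hydrides, H6 among them, and N3, which carries H3. The partner is a ketone, with C4-O5 in a ring fused to a pyrazole bearing methyl and phenyl groups. The step reads: `Cc1nn(-c2ccccc2)c2c1[C:4](=[O:5])CC(C)(C)C2.[RuH2:6]<-1<-2(<-[P](CC[NH:3]2CC[P]1(C(C)C)C(C)C)(C(C)C)C(C)C)<-[C-]#[O+]>>Cc1nn(-c2ccccc2)c2c1[C@H:4]([O-:5])CC(C)(C)C2.[RuH+:6]<-1<-2(<-[C-]#[O+])<-[P](C(C)C)(CC[NH:3]1CC[P]2(C(C)C)C(C)C)C(C)C`. At the start Ru6 carries carbon monoxide and an amine pincer with two diisopropylphosphino arms. What happens here is a hydride transfer from ruthenium to a carbonyl carbon, which gives an ion pair. As the drawing has it, C4-H6 forms, and Ru6-H6 breaks. Energies and coordinates were computed with OrbMol v2, which is a neural network potential. At the start the two molecules lie together as one complex.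

The forecaster had the drawing, the kind of step, the method and a note on the starting form, but no number. The forecaster judged that each hydride weakened the metal's hold on the other, leaving H6 unusually hydridic and ready to go, while carbon monoxide kept the metal from growing too electron-rich. It expected H3 to stay on N3 and to hydrogen-bond to O5, guiding the carbonyl into an outer-sphere approach and steadying the developing alkoxide, the contact that made charge separation tolerable in the gas phase. It reasoned that the ketone was a poor acceptor, with C4 conjugated to the electron-rich pyrazole, and that the ring methyl and the isopropyl groups added crowding, which lifted the barrier above that of a simple ketone. It judged the final form, a cationic metal paired with an alkoxide held only by that contact, to lie uphill, though the strong contact and the relief of the mutually weakening hydrides limited the cost. From an uphill step it expected a somewhat late saddle point, with C4-H6 well formed but still long and Ru6-H6 stretched, the metal keeping contact with the departing hydrogen.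

The calculated path runs as follows. OrbMol v2 approximates ωB97M-V/def2-TZVPD; a small network taught at this level on like steps corrected its electronic energies. The electronic energies contain no zero-point energy, and a hydrogen moves in this step. Barriers count from the starting form, in gas-phase electronic energy. The step passes through a saddle point 17.2 kcal/mol above the start. The start is one located arrangement of the partners, in one conformer, which need not be the lowest. For the barrier the guess came to 15.0 kcal/mol, 2.2 kcal/mol too low. Counted from the start, the final form is 15.4 kcal/mol higher, and on end minus start the forecaster said 9.0 kcal/mol, which is 6.4 kcal/mol too low. That leaves a return barrier of 1.8 kcal/mol. One barrier of the step, forward or back, lies near the error of the method.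

Turn now to the atoms around H6. C4-H6 measures 1.53 Å at the saddle, and for C4-H6 at the saddle point the forecast came to 1.55 Å, 0.02 Å too long. Ru6-H6 comes to 1.78 Å in the transition state, and for Ru6-H6 in the transition state the guess was 1.85 Å, 0.07 Å too long. The angle Ru6-H6-C4 measures 143° in the transition structure. Around the carbonyl and the amine, at the transition state O5-C4 comes to 1.27 Å. N3-H3 stands at 1.04 Å at the saddle, and O5···H3 reads 1.73 Å in the transition structure. The angle N3-H3-O5 measures 159° in the transition state. Ru6-N3 measures 2.18 Å at the saddle. H3 stays on N3, and at the end it holds O5 in an ion pair, and its own move was not followed. At the end H6 still bridges to Ru6, though the drawing shows no bond. No bond lengths are given for the start and the end, as too few were checked. The remaining steps of the cycle were left out.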